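`CC(C)OC/[CH:8]=[O+:5]/[BH3-:3]`

H3-C8 and B3-H3 are the bonds to be made and broken in `CC(C)OC/[CH:8]=[O+:5]/[BH3-:3]>>CC(C)OC[CH2:8][O:5][BH2:3]`. As drawn, from left to right, this step is a hydride shift from boron to carbon in the Lewis adduct of a borane and a carbonyl compound. The reactant is the adduct of borane with isopropoxyacetaldehyde: O5, the carbonyl oxygen, is bonded to B3, and the drawing gives O5 a formal positive charge and B3 a formal negative charge. B3 carries three hydrogens, H3 among them. C8, the carbonyl carbon, bears one hydrogen and a methylene group, and that methylene is joined through an ether oxygen to an isopropyl group. H3 passes from B3 to C8, and C8-O5 drops to a single bond. In the product, C8 bears two hydrogens, O5 is bonded to C8 and B3, B3 bears two hydrogens, and no atom carries a formal charge. Every barrier is taken from the reactant at its lowest located minimum; barriers are told in electronic energy, at B3LYP-D3(BJ)/def2-SVP; no structure was relaxed in a solvent model: each such model acts on the gas-phase geometries as they are. The barrier of this step is 14.7 kcal/mol in the gas phase, 17.8 kcal/mol in a conductor-like polarizable continuum model of acetonitrile; the shift with the change of medium is +3.1 kcal/mol. With 257 steps of this class counted, eight of ten shifts lie from +2.0 kcal/mol to +3.4 kcal/mol, around a median of +2.8 kcal/mol; this step belongs to those counted and lies within that span. When a further step of the class is taken up, the barrier in the conductor-like model of acetonitrile is estimated as the one in the gas phase plus 2.8 kcal/mol, the margin being 0.8 kcal/mol, the farthest that the span runs from its median; the margin is as wide as the shift scatters in the class and says nothing of a model's accuracy. Carried out on this step, the rule gives 14.7 kcal/mol plus 2.8 kcal/mol, that is 17.5 kcal/mol; computed in the conductor-like model of acetonitrile, the barrier is 17.8 kcal/mol, and that leaves 0.3 kcal/mol, inside the margin; the barrier in the gas phase, left as it is, lies 3.1 kcal/mol from the value computed in the conductor-like model of acetonitrile.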